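`COC[C:4]([N-:6][N+:2]#[C:8]C)=[C:3](C)[CH3:5]`

The question is how high the barrier of the step below stands, and how far that number differs from level to level when the structures stay those of one optimisation.

In the reactant, C8 carries a methyl group and is triple-bonded to N2, which bears a formal positive charge. N2 is joined to N6, which bears a formal negative charge, and N6 is joined to C4. C4 carries a methoxymethyl group and is double-bonded to C3. C3 carries two methyl groups, and one of them is C5, with H5 on it. The reaction as drawn is `COC[C:4]([N-:6][N+:2]#[C:8]C)=[C:3](C)[CH3:5]>>COC/[C:4](=[N:6]/[N:2]=[CH:8]/C)[C:3](C)=[CH2:5]`.

Reading across the arrow, H5 leaves C5 and ends on C8: H5-C8 forms and H5-C5 breaks. C5-C3 rises to a double bond, and C4-N6 rises to a double bond, while C3-C4 drops to a single bond. N2-C8 is drawn triple on the left and double on the right. The formal charges on N2 and N6 are gone in the product, where C8 carries its methyl group and the former H5, and C5 is a methylene end.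

The step drawn here, read from left to right, is a [1,6] shift of hydrogen from a methyl group, cis to the dipole on the far carbon of the vinyl group, to the nitrile carbon of an N-vinyl nitrile imine, giving an azine. This shift is one of two rival steps of this nitrile imine, and this calculation does not show it to beat the other, ring closure to a 4H-pyrazole.

The saddle point and the minima on both sides were optimised at B3LYP-D3(BJ)/def2-SVP, and each of the other levels below is a single point on those structures. Three questions stay open. How high is the saddle point above the reactant? How far does the barrier shift at each of the other levels? What reaction energy belongs to each level?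

For the answers, unless the sentence names something else, read every energy as electronic energy at B3LYP-D3(BJ)/def2-SVP in the gas phase and every barrier as measured from the reactant at its lowest located minimum.

The shifts come ahead of the barriers themselves. In electronic energy in the gas phase, the change from B3LYP-D3(BJ)/def2-SVP to B3LYP/6-31G(d)//B3LYP-D3(BJ)/def2-SVP moves the barrier, counted from the reactant at its lowest located minimum, by 0.8 kcal/mol: the two values count as about the same. Next in line, in electronic energy in the gas phase, the change from B3LYP-D3(BJ)/def2-SVP to M06-2X/6-311+G(d,p)//B3LYP-D3(BJ)/def2-SVP raises the barrier, counted from the reactant at its lowest located minimum, by 2.2 kcal/mol. For the third single point, in electronic energy in the gas phase, the change from B3LYP-D3(BJ)/def2-SVP to PBE0-D3(BJ)/def2-TZVP//B3LYP-D3(BJ)/def2-SVP moves the barrier, counted from the reactant at its lowest located minimum, by 0.4 kcal/mol: the two values count as about the same.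

Now the barriers, in the same order. On the structures as optimised, the calculation assigns the step a 22.8 kcal/mol barrier at B3LYP-D3(BJ)/def2-SVP in the gas phase, in electronic energy, above the reactant at its lowest located minimum. The first of the single points gives it a 23.6 kcal/mol barrier at B3LYP/6-31G(d)//B3LYP-D3(BJ)/def2-SVP in the gas phase, in electronic energy, above the reactant at its lowest located minimum. The second single point gives it a 25.0 kcal/mol barrier at M06-2X/6-311+G(d,p)//B3LYP-D3(BJ)/def2-SVP in the gas phase, in electronic energy, above the reactant at its lowest located minimum. The third gives it a 22.4 kcal/mol barrier at PBE0-D3(BJ)/def2-TZVP//B3LYP-D3(BJ)/def2-SVP in the gas phase, in electronic energy, above the reactant at its lowest located minimum.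

The two ends of the step remain to be compared, again in the same order. The optimisation itself yields a -19.0 kcal/mol reaction energy at B3LYP-D3(BJ)/def2-SVP in the gas phase, in electronic energy, between the reactant and the product, each at its lowest located minimum. The first single point yields a -21.0 kcal/mol reaction energy at B3LYP/6-31G(d)//B3LYP-D3(BJ)/def2-SVP in the gas phase, in electronic energy, between the reactant and the product, each at its lowest located minimum. From the second comes a -23.6 kcal/mol reaction energy at M06-2X/6-311+G(d,p)//B3LYP-D3(BJ)/def2-SVP in the gas phase, in electronic energy, between the reactant and the product, each at its lowest located minimum. From the third comes a -19.1 kcal/mol reaction energy at PBE0-D3(BJ)/def2-TZVP//B3LYP-D3(BJ)/def2-SVP in the gas phase, in electronic energy, between the reactant and the product, each at its lowest located minimum.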